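Student: For `CCC(=O)[N-:4][N+:7](C)=[CH2:3].CO[CH:1]=[CH2:2]>>CCC(=O)[N:4]1[N:7](C)[CH2:3][C@@H:1](OC)[CH2:2]1`, how high is the barrier, and how much does that number depend on the level of theory?

Tutor: Start with the bonds. Two bonds form: C3-C1 and N4-C2. Nothing breaks outright, but C3-N7 drops to a single bond and C1-C2 drops to a single bond. C3 is the methylene end joined to N7, which carries the formal positive charge. N4 carries the formal negative charge and the carbonyl group. C1 bears the methoxy group, and C2 is the methylene end of the alkene. Reading round the drawn product, N4, N7, C3, C1 and C2 make a five-membered ring.

As drawn, from left to right, this step is a 1,3-dipolar cycloaddition of an azomethine imine to an alkene.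

The saddle point on this path has the endo shape. It and the minima on both sides were optimised at B3LYP-D3(BJ)/def2-SVP, and each other level here is a single point on those structures. Two questions are open: how high is the climb, and how much does its height depend on the level?

From here on, energies are given in electronic energy at B3LYP-D3(BJ)/def2-SVP in the gas phase and a barrier is counted from the separated molecules, unless something else is named. The calculation finds a barrier of 11.2 kcal/mol at B3LYP-D3(BJ)/def2-SVP in the gas phase, in electronic energy, above the separated molecules. For the whole step, it has a reaction energy of -43.8 kcal/mol at B3LYP-D3(BJ)/def2-SVP in the gas phase, in electronic energy, between the separate, relaxed molecules of the two sides.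

What happens if the functional stays and the basis set changes? That single point yields a barrier of 10.4 kcal/mol at B3LYP-D3(BJ)/6-31G(d)//B3LYP-D3(BJ)/def2-SVP in the gas phase, in electronic energy, above the separated molecules. Beside that barrier stands a reaction energy of -44.3 kcal/mol at B3LYP-D3(BJ)/6-31G(d)//B3LYP-D3(BJ)/def2-SVP in the gas phase, in electronic energy, between the separate, relaxed molecules of the two sides. With B3LYP-D3(BJ)/def2-SVP as the reference, B3LYP-D3(BJ)/6-31G(d)//B3LYP-D3(BJ)/def2-SVP moves the barrier, counted from the separated molecules, by no more than 0.8 kcal/mol, in electronic energy in the gas phase: the two values count as about the same.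

Now keep that basis set and change the functional. This single point yields a barrier of 13.1 kcal/mol at M06-2X/6-31G(d)//B3LYP-D3(BJ)/def2-SVP in the gas phase, in electronic energy, above the separated molecules. Its companion is a reaction energy of -50.6 kcal/mol at M06-2X/6-31G(d)//B3LYP-D3(BJ)/def2-SVP in the gas phase, in electronic energy, between the separate, relaxed molecules of the two sides. With B3LYP-D3(BJ)/def2-SVP as the reference, M06-2X/6-31G(d)//B3LYP-D3(BJ)/def2-SVP gives a barrier, counted from the separated molecules, that is 1.9 kcal/mol higher, in electronic energy in the gas phase.

What about another functional on the basis set of the optimisation? Here the calculation arrives at a barrier of 10.1 kcal/mol at PBE0-D3(BJ)/def2-SVP//B3LYP-D3(BJ)/def2-SVP in the gas phase, in electronic energy, above the separated molecules. Alongside it comes a reaction energy of -52.5 kcal/mol at PBE0-D3(BJ)/def2-SVP//B3LYP-D3(BJ)/def2-SVP in the gas phase, in electronic energy, between the separate, relaxed molecules of the two sides. With B3LYP-D3(BJ)/def2-SVP as the reference, PBE0-D3(BJ)/def2-SVP//B3LYP-D3(BJ)/def2-SVP gives a barrier, counted from the separated molecules, that is 1.1 kcal/mol lower, in electronic energy in the gas phase.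

One level remains, with a functional and a basis set of its own. It yields a barrier of 15.4 kcal/mol at ωB97X-D/6-311+G(d,p)//B3LYP-D3(BJ)/def2-SVP in the gas phase, in electronic energy, above the separated molecules. For the whole step, it has a reaction energy of -46.6 kcal/mol at ωB97X-D/6-311+G(d,p)//B3LYP-D3(BJ)/def2-SVP in the gas phase, in electronic energy, between the separate, relaxed molecules of the two sides. With B3LYP-D3(BJ)/def2-SVP as the reference, ωB97X-D/6-311+G(d,p)//B3LYP-D3(BJ)/def2-SVP gives a barrier, counted from the separated molecules, that is 4.2 kcal/mol higher, in electronic energy in the gas phase.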